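Start with me at the reactant end of the path, where every bond still stands as drawn. The molecule is `C=[C:3]([N:6](C)[NH2:9])[CH2:5]C`. Look at C3: it carries a terminal methylene group through a double bond, the ethyl group through C5, and the nitrogen N6. N6 bears a methyl group and the second nitrogen, N9, and N9 holds the hydrogen H9 that matters today.

What does the reaction ask of this skeleton? The whole change is `C=[C:3]([N:6](C)[NH2:9])[CH2:5]C>>C[CH3:5].[H]/[N:9]=[N+:6](/C)[C-:3]=C`. The products are ethane, `C[CH3:5]`, and a fragment with formal charges on N6 and C3, `[H]/[N:9]=[N+:6](/C)[C-:3]=C`. Read off the bonds one by one. C5-C3 breaks. N9-H9 breaks. C5-H9 forms. In the drawing, N6-N9 rises to a double bond. Now count the reacting atoms around the loop: C3, N6, N9, H9, C5. That makes a ring of five atoms at the transition state.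

So you have questions to carry along the path. Where does H9 stand while the ethyl group leaves C3? Where along the path does the transition state lie? How high is the top?

Two conventions, and then we walk. In what comes next, by bond order is meant the Wiberg bond order in the IAO basis, by charge the IAO charge. For the energies, the level is B3LYP-D3(BJ)/def2-SVP in the gas phase and the energies are given in electronic energy, unless something else is named; a barrier is counted from the minimum at the reactant end of the path.

Stop at a point on the way up and look at three things: the distance from C5 to C3, the distance from C5 to H9, and the grip of N9 on H9. The calculation gives that at 26% of the stretch of the path in which the bonds change the electronic energy at B3LYP-D3(BJ)/def2-SVP in the gas phase is 56.4 kcal/mol above the minimum at the reactant end of the path, with C5-H9 at 1.91 Å (bond order 0.06), C5-C3 at 2.10 Å (0.77), N9-H9 at 1.04 Å (0.86).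

Where is the top? In the calculation, the transition state comes at 61% of the stretch of the path in which the bonds change. By another measure, judged by how far the bond changes have come, the transition state is central. And does the path pause anywhere between the two ends? According to the calculation, the path runs in one stage.

How do the three bonds place themselves along the way? You can mark where each one crosses the middle of its own change. For the bond to the ethyl group, C5-C3 reaches half of its change at 53% of the stretch of the path in which the bonds change. For the new bond to hydrogen, C5-H9 reaches half of its change at 60% of that stretch. For the old one on nitrogen, N9-H9 reaches half of its change at 60% of that stretch.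

How high is the top, then? The calculation puts an 85.9 kcal/mol barrier in electronic energy above the minimum at the reactant end of the path at B3LYP-D3(BJ)/def2-SVP in the gas phase. With the energy taken again on the same geometry, it gives a 90.9 kcal/mol barrier in electronic energy above the minimum at the reactant end of the path at ωB97M-V/def2-TZVP//B3LYP-D3(BJ)/def2-SVP in the gas phase.

Now step past the top and look at the same three distances again, asking this time to which atom H9 belongs and where the ethyl carbon stands relative to C3. On the product side the calculation finds that at 75% of the stretch of the path in which the bonds change the electronic energy at B3LYP-D3(BJ)/def2-SVP in the gas phase is 79.0 kcal/mol above the minimum at the reactant end of the path, with C5-H9 at 1.13 Å (bond order 0.79), C5-C3 at 2.40 Å (0.12), N9-H9 at 1.63 Å (0.16).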